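In `CCC(=O)/[CH:1]=[CH:4]/[CH2:9][B:5]1OCCO1>>CCC(=O)[C@@H:1]([CH:4]=[CH2:9])[B:5]1OCCO1`, the carbonyl group of an ethyl ketone sits on C1, and C1 is doubly bonded to C4, so the ketone and the carbon-carbon double bond stand side by side in a conjugated unit. C4 is bonded in turn to the methylene carbon C9, and C9 carries boron, B5. The double bond is drawn trans: the carbonyl group on C1 and C9 on C4 lie on opposite sides. The ring around boron has five members: boron, two oxygens and two methylene carbons. That ring stays untouched on both sides of the arrow, and so does the ketone. The same atoms stand on each side, so the product is an isomer of the reactant. What changes is the position of boron and of the double bond. In the product, B5 stands on C1, the carbon that holds the ketone, while C4 and C9 form a terminal vinyl group on C1. C9, bonded to boron in the reactant, ends as the terminal methylene of that vinyl group. C1 now holds four different groups: hydrogen, boron, the carbonyl group and the vinyl group, and the product is drawn as one stereoisomer with this centre defined. The ketone and the double bond, neighbours in the reactant, are separated by C1 in the product.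

Boron has three bonds on each side of the arrow: two to oxygen and one to carbon. The carbon partner is what changes. To pass from C9 to C1, boron has to cross the three-carbon chain C9, C4, C1: B5-C1 forms and B5-C9 breaks. In the same step, C9-C4 rises to a double bond and C4-C1 drops to a single bond. Neither side of the arrow shows a formal charge, and all of this happens within one molecule. At the saddle point of this step, the ketone's carbonyl group is s-cis to the reacting C4-C1 double bond. How high is the barrier to this shift of boron?

No structure was relaxed in a solvent: each number there rests on single points at the gas-phase geometries and is set against the gas phase; energies are electronic, at B3LYP-D3(BJ)/def2-SVP, the barrier counted from the minimum at the reactant end of the path; 0.5 kcal/mol or less counts as about the same. For the passage of boron from C9 to C1, the calculation finds a barrier of 37.6 kcal/mol in the gas phase. Acetonitrile leaves the barrier unchanged to the tenth of a kcal/mol in the conductor-like model and raises it by 0.6 kcal/mol in SMD: the first counts as about the same as in the gas phase. Toluene leaves the barrier unchanged to the tenth of a kcal/mol in the conductor-like model and raises it by 0.6 kcal/mol in SMD: the first counts as about the same as in the gas phase. Acetonitrile and toluene leave the barrier about where the other does, 0.0 kcal/mol apart, both in the conductor-like model. Charges are IAO charges. The labelled atoms as drawn are boron B5 and the chain carbons C1, C4 and C9, and the bonds that change at them are B5-C1, which forms, B5-C9, which breaks, C9-C4, which rises to a double bond, and C4-C1, which drops to a single bond. At the transition state the labelled atoms bear about as much charge, signs aside, as at the reactant end of the path. Of every 100 steps computed alike whose labelled atoms bear about as much charge, signs aside, at the transition state, acetonitrile in the conductor-like model lowers the barrier in 46, leaves it about the same in 36 and raises it in 18: this step is one of the 36 with about the same barrier; in SMD acetonitrile raises this step's barrier.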